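Which bonds between the named atoms are new and which are gone when these two molecules combine, and what sits at the reacting atoms?

The first reactant, `C1C[C:3](=[O+:6][O-:5])C1`, has a four-membered all-carbon ring. C3 is a member of that ring and is flanked by two methylene carbons. Outside the ring, C3 carries O6 through a double bond; O6 bears a formal positive charge and is joined to the terminal O5, which bears a formal negative charge. In the second reactant, `Clc1cccc(C[SH:4])c1`, S4 bears H4 and a methylene carbon, and that methylene carbon stands on a benzene ring with a chlorine atom meta to it. The right-hand side is one molecule, `Clc1cccc(C[S:4][C:3]2([O:6][OH:5])CCC2)c1`, with no formal charges. As drawn, from left to right, this step is an addition of the S-H bond of a single thiol molecule across a carbonyl oxide, computed in the gas phase.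

Two bonds form, C3-S4 and O5-H4, and one breaks, S4-H4. H4 passes from S4 to O5. The C3-O6 double bond drops to a single bond, and the formal charges on O6 and O5 are gone. In the product, C3 bears both S4 and O6, each through a single bond. The two oxygen atoms and H4 make up a hydroperoxy group on that carbon. S4 has no hydrogen on the product side: it is a sulfide sulfur between C3 and the methylene carbon of the chlorinated benzyl group.

The energies are electronic, in the gas phase; both levels are run on one set of geometries, from B3LYP-D3(BJ)/def2-SVP; a reaction energy is the difference between the separate, relaxed molecules of the two sides. For this step the calculation gives a reaction energy of -50.4 kcal/mol at B3LYP-D3(BJ)/def2-SVP and of -44.2 kcal/mol at B3LYP-D3(BJ)/def2-TZVP, a shift of +6.2 kcal/mol. In this class, with 92 steps counted, the median shift is +6.0 kcal/mol, with eight of ten between +5.2 kcal/mol and +7.4 kcal/mol; this step is among those counted and lies inside that span. As to a further step of the class, add 6.0 kcal/mol to its reaction energy at B3LYP-D3(BJ)/def2-SVP to estimate the one at B3LYP-D3(BJ)/def2-TZVP; 1.4 kcal/mol is the margin (how far that span reaches from its median); what the margin covers is the shift's spread among the counted steps, not the error of either level. Worked on this step, -50.4 kcal/mol plus 6.0 kcal/mol makes -44.4 kcal/mol; at B3LYP-D3(BJ)/def2-TZVP the calculation gives -44.2 kcal/mol; the two values lie 0.2 kcal/mol apart, inside the margin; the rule aside, 6.2 kcal/mol separates the value at B3LYP-D3(BJ)/def2-SVP from the value at B3LYP-D3(BJ)/def2-TZVP.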